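`COC(=O)C[C:7]1([C:5](=[O:3])[N-:1][O:4][C:8](C)=O)CCC1`

Exam question: trace this step from the drawn structures to its transition state, its barrier and its end point. At N1, which bond moves first, the new one to C7 or the old one to O4?

The step as drawn is `COC(=O)C[C:7]1([C:5](=[O:3])[N-:1][O:4][C:8](C)=O)CCC1>>COC(=O)C[C:7]1([N:1]=[C:5]=[O:3])CCC1.C[C:8](=O)[O-:4]`. As drawn, from left to right, this step is a Lossen rearrangement of an O-acyl hydroxamate anion to an isocyanate and a carboxylate ion.

The ring of the reactant has four members, and it stands unchanged in the product. C7 belongs to that ring and also carries a methylene arm that ends in the ester group. Its fourth bond goes to the carbonyl carbon C5. N1 bears the formal negative charge and stands between C5 and O4, and O4 is bound to the second carbonyl carbon, C8, which also carries a methyl group.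

Reading the two sides against each other, C7-N1 forms, while C7-C5 and N1-O4 break. C5-N1 rises to a double bond, and the carbon skeleton of the ring and its arm moves from C5 onto N1. O4 departs with C8 as the carboxylate ion, which holds the negative charge in the product.

Do these changes run through one saddle point, or does an intermediate lie between the two ends? The path has a single stage, and its saddle point has a single imaginary frequency of 498i cm-1.

What are the distances there? The optimised structure has lengths of 2.10 Å for C7-N1 and 1.76 Å for C7-C5 and 2.14 Å for N1-O4 at the transition state. The two breaking bonds start from a C7-C5 distance of 1.53 Å at the reactant end of the path and an N1-O4 distance of 1.45 Å. The forming bond ends at a C7-N1 distance of 1.43 Å at the product end of the path.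

Charges are IAO charges and bond orders are Wiberg bond orders in the IAO basis. How far has each bond come at the transition state? N1-O4 stands at 72% of its change in bond order at the transition state; C7-C5 stands at 43% of its change in bond order; C7-N1 stands at 26% of its change in bond order. The bond order of N1-O4 at the transition state, 0.26, is smaller than that of C7-C5, 0.53. At that point C5-N1 shows a bond order of 1.78 for C5-N1 at the transition state.

As for the sequence at N1, along the path N1-O4 changes before C7-N1. At the transition state, C7-N1 is less advanced than N1-O4, and at the transition state, N1-O4 is further along than C7-C5.

Where between the two ends does the saddle point lie? On average the three forming and breaking bonds stand at 47% of their change in bond order at the transition state, and the transition state is central.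

Where does the negative charge stand on the way? The calculation has -0.28 e on O4 at the reactant end of the path, then -0.58 e on O4 at the transition state. For the nitrogen, the pair is -0.40 e on N1 at the reactant end of the path, then -0.30 e on N1 at the transition state.

How high is the step? Unless something else is named, barriers are counted from the minimum at the reactant end of the path and given in free energy (low modes after Grimme, 1 atm), in a conductor-like polarizable continuum model of water, at B3LYP-D3(BJ)/ma-def2-SVP (with p functions on hydrogen); the geometries were optimised in that medium too. The calculation gives a barrier that comes to 22.7 kcal/mol above the minimum at the reactant end of the path, in free energy (low modes after Grimme, 1 atm) at B3LYP-D3(BJ)/ma-def2-SVP (with p functions on hydrogen) in a conductor-like polarizable continuum model of water.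

Where does the step end? The computed path closes with a reaction energy that comes to -39.9 kcal/mol between the minima at the two ends of the path, in free energy (low modes after Grimme, 1 atm) at B3LYP-D3(BJ)/ma-def2-SVP (with p functions on hydrogen) in a conductor-like polarizable continuum model of water.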